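Question: for the addition of a bromonitrile oxide to a cyclopentenone ester, how high is the barrier, how long are the two forming bonds at the saddle point, and where on the path does that saddle point lie?

The forecaster could see the drawn structures, the list of bonds that change, the level and the medium; it could see none of the computed energies or geometries. The reaction is `Br[C:5]#[N+:9][O-:8].COC(=O)[C:3]1=[CH:4]CCC1=O>>COC(=O)[C@@:3]12C(=O)CC[C@@H:4]1[O:8][N:9]=[C:5]2Br`, and partner A is `[O-:8][N+:9]#[C:5]Br`, which bears C5, O8 and N9, and partner B is `COC(=O)[C:3]1=[CH:4]CCC1=O`, which bears C3 and C4. As drawn, C5 carries the bromine and is triply bonded to N9, which bears the oxide oxygen O8. C3 carries the ester group and is joined to the ring ketone carbon, and C4 is the other carbon of the ring double bond. C5-C3 forms and O8-C4 forms, so a new five-membered ring is fused to the carbocycle, and C3 ends with four carbon neighbours.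

The forecaster reasoned that the ester group and the ketone make the alkene electron-poor and that C4 would be its electrophilic end. It thought of O8 as the nucleophilic end of the dipole, so the pairing of O8 with C4 should suit the polarity and should keep the barrier down. The forecaster judged that the arrangement of the two carbonyl groups would add nothing to the cost. For the lengths, the forecaster argued that approach to the substituted C3 would be difficult and that C5-C3 should therefore stay long. It expected the carbon-oxygen bond to be the one that trails and guessed O8-C4 to be the longer of the two. With both contacts expected to be distant from their final lengths, and with heat expected to be released, the forecaster concluded that the saddle point would come early.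

Now the geometry. The reacting atoms close a ring of five atoms at the saddle point, which has a single imaginary frequency of 384i cm-1. The optimised structure has C5-C3 measuring 2.29 Å at the transition state. On this carbon-carbon contact, the forecast of 2.25 Å for C5-C3 is 0.04 Å shorter than the calculated value and counts as a hit. The other contact appears with O8-C4 measuring 2.18 Å. The forecast of 2.35 Å for O8-C4 is 0.17 Å longer than the calculated value.

How far have the bonds come? For what follows, charges are IAO charges and bond orders are Wiberg bond orders in the IAO basis, at B3LYP-D3(BJ)/def2-SVP. In these terms C5-C3 has covered 23% of the way to its product bond order at the transition state, and O8-C4 has covered 29% of the way to its product bond order. The guess that O8-C4 would be the longer, trailing bond does not hold: it is the shorter of the two and, by this measure, the further along. The calculation adds that on average the two forming bonds stand at 26% of their change in bond order. Regarding the place of the saddle point on the path, the blind forecast that the transition state would be early holds: the saddle point is early.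

The energies remain, and for them the level is ωB97M-V/def2-TZVP//B3LYP-D3(BJ)/def2-SVP in the gas phase and the energies are given in electronic energy, unless something else is named; a barrier is counted from the complex of the two partners. Between the two ends the computation finds a reaction energy in electronic energy between the minima at the two ends of the path at ωB97M-V/def2-TZVP//B3LYP-D3(BJ)/def2-SVP in the gas phase that comes to -44.3 kcal/mol. The climb itself comes out as a 14.4 kcal/mol barrier in electronic energy above the complex of the two partners at ωB97M-V/def2-TZVP//B3LYP-D3(BJ)/def2-SVP in the gas phase. For this height, the blind forecast of 13.0 kcal/mol for the barrier in electronic energy above the complex of the two partners at ωB97M-V/def2-TZVP//B3LYP-D3(BJ)/def2-SVP in the gas phase lies 1.4 kcal/mol under the calculated value and counts as a hit.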